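Student: From the drawn structures alone, how high a barrier and what kind of saddle point would someone forecast for this fragmentation, and what does the calculation give?

Begin with what the forecaster could see. It had the reactant `C=[C:3](C)[CH2:2][CH:9](O)[C:7](C)=O`, the two products `O[CH:9]=[CH2:2]` and `C=[C:3](C)[C:7](C)=O`, and the list of the bonds that change. It saw no energy, no distance and no bond order. Read the structures yourself. In the reactant, C2 is a methylene group bonded to C3 and to C9. C9 bears the hydroxyl group and is bonded to the acyl carbon C7. In the products C2 and C9 make up one molecule, and C3 and C7 are bonded to each other in the other molecule. So C9-C7 breaks, C2-C3 breaks, and C7-C3 forms. C9-C2 is drawn single in the reactant and double in the product, where it rises to a double bond. The four reacting atoms form a ring of four atoms at the transition state.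

Now the forecast. The forecaster reasoned that a closed-shell arrangement of four centres would have poor orbital overlap, so it expected a very high barrier. It thought that a few features should take something off that height. In the forecaster's view both carbons that join are unsaturated, and their pi systems could help the bonding at the saddle point. The forecaster judged the acyl carbon to be electrophilic and a fairly good migrating group. It reasoned that the hydroxyl group could support developing cationic or radical character at its carbon, and that the conjugation of the forming product should help as well. On the geometry, the forecaster expected C2-C3 to be markedly stretched. The forecaster thought that the new bond would be partly made, since the narrow ring should keep its two atoms close. The forecaster concluded that the transition state would be late, because it expected the breaking bonds to be strongly elongated and the products to lie above the reactant.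

The energies are electronic energies at B3LYP-D3/TZVP in the gas phase, each side as the set optimised it, each molecule on its own: the energies and the saddle point come from the RGD1 data set, which assigned the saddle point to this reaction with a trained classifier and reports no path followed from it at a DFT level. Ours are the bond orders (Wiberg, IAO basis) and the IAO charges, at B3LYP-D3(BJ)/def2-SVP on the set's geometries.

Take the geometry first, and in it the new bond. The optimised saddle point has a C7-C3 distance of 1.69 Å at the transition state. On this distance, the forecast of 2.00 Å for C7-C3 is 0.31 Å longer than the calculated value. The next bond to ask about is the breaking bond at the methylene carbon. For it the calculation finds a C2-C3 distance of 2.00 Å. The forecast of 2.10 Å for C2-C3 is 0.10 Å longer than the calculated value and counts as a hit. The other breaking bond completes the ring, and C7-C3 at the transition state, 1.69 Å, and C9-C7, 1.70 Å, are about the same.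

How far has each bond come in bond order? For the new bond, C7-C3 has made 71% of its change in bond order at the transition state. For the two breaking bonds, C2-C3 has made 59% of its change in bond order, and C9-C7 has made 27% of its change in bond order. Over all three, the three forming and breaking bonds have made 53% of their change in bond order on average. As to where the saddle point lies, the blind forecast that the transition state would be late does not hold: the saddle point is central.

Now the energies. Between the reactant and the two products the computed difference is a reaction energy of 20.6 kcal/mol. For the way back there is a 63.6 kcal/mol reverse barrier above the separate products. In the forward direction the saddle point stands at a barrier of 84.2 kcal/mol above the reactant. Concerning that height, the blind forecast of 98.0 kcal/mol for the barrier lies 13.8 kcal/mol over the calculated value.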